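`[CH:6]#[N+:2][CH2-:9].CC(=O)C1=CC(=O)[CH:1]=[CH:3]C1=O`

Notes to self: the bonds to make are C6-C3 and C9-C1, nothing is drawn as broken outright, and the step that carries them is `[CH:6]#[N+:2][CH2-:9].CC(=O)C1=CC(=O)[CH:1]=[CH:3]C1=O>>CC(=O)C1=CC(=O)[C@H:1]2[CH2:9][N:2]=[CH:6][C@H:3]2C1=O`.

The step drawn here, read from left to right, is a 1,3-dipolar cycloaddition of a nitrile ylide to an alkene.

On the left stand two separate molecules. One is the parent ylide, a chain of three heavy atoms: C6 is a terminal carbon with one hydrogen, N2 is the central atom with the formal plus charge, and C9 is the methylene end with the formal minus charge. The other is an acetylbenzoquinone, a six-membered ring with two ring carbonyl groups and an acetyl group on one ring carbon. C3-C1 is the ring double bond with one hydrogen on each carbon, and each of these two carbons has a ring carbonyl carbon as its other ring neighbour. The acetyl-bearing ring carbon lies two ring bonds from C3 and three from C1.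

On the right stands one neutral molecule with no formal charges. C6 now bonds to C3, and C9 to C1. C3-C1 drops to a single bond, and the ylide's carbon-nitrogen triple bond appears as a double bond, an imine in the new ring. That ring has five members, C1, C9, N2, C6 and C3, and it shares C3-C1 with the six-membered ring. C1 and C3 are drawn as stereocentres, each keeping one hydrogen, and C9 is a ring methylene.

A reaction energy here is the product side's energy less the reactant side's, taken between the separate, relaxed molecules of the two sides; geometries, harmonic frequencies and energies are all computed at B3LYP-D3(BJ)/def2-SVP in the gas phase; in this class two molecules become one. This step's reaction energy: -64.8 kcal/mol in electronic energy, -58.9 kcal/mol with zero-point energy; the correction is +5.9 kcal/mol. Every vibration keeps some energy even at absolute zero, its zero-point energy; where two molecules join, part of their translation and rotation turns into new vibrations, which add to the product side's zero-point energy. Class aside, over 22,029 computed steps in which two molecules become one, none larger than 28 non-hydrogen atoms, the median of the corrections is +4.5 kcal/mol and four in five fall between +3.4 kcal/mol and +5.6 kcal/mol; for a step whose class is not counted, that gives: electronic reaction energy plus 4.5 kcal/mol, margin 1.1 kcal/mol. That count is mostly of cycloadditions, though, and a whole class of any kind can lie outside its margin. +6.1 kcal/mol is the median correction of 262 counted steps of this one class; four in five of them lie from +5.6 kcal/mol to +6.6 kcal/mol; this step lies inside that range. On a further step of the class the estimate of the reaction energy with zero-point energy is its electronic reaction energy plus 6.1 kcal/mol, give or take 0.5 kcal/mol, as far as that range reaches from the median; what the margin covers is the correction's spread, not the error of a reaction energy. Worked on this step, the rule by the count of molecules gives -60.3 kcal/mol; computed: -58.9 kcal/mol; 1.4 kcal/mol apart, outside the count's margin of 1.1 kcal/mol. With the class known, -64.8 kcal/mol plus 6.1 kcal/mol comes to -58.7 kcal/mol, which leaves 0.2 kcal/mol to the computed -58.9 kcal/mol, inside the class's margin of 0.5 kcal/mol; on this step the class's rule is the closer of the two. On the same geometries the more reliable ωB97M-V/def2-TZVP gives this step an electronic reaction energy of -72.4 kcal/mol.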